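The 2-chlorophenyl member: `Clc1ccccc1[C:3]([CH:9]=[C:6]=[O:5])=[O:8].[CH:10]#[CH:1]>>Clc1ccccc1-[c:3]1[cH:9][c:6](=[O:5])[cH:1][cH:10][o:8]1`

The acetoxymethyl member: `CC(=O)OC[C:3](=[O:8])[CH:9]=[C:6]=[O:5].[CH:10]#[CH:1]>>CC(=O)OC[c:3]1[o:8][cH:10][cH:1][c:6](=[O:5])[cH:9]1`

The pair shown is made of two reactions of a single class: each time, from left to right as drawn, a [4+2] cycloaddition of an alpha-oxoketene with an alkyne to a 4H-pyran-4-one.

In both the 2-chlorophenyl member and the acetoxymethyl member, the reacting atoms are the same. The left-hand side holds two molecules: an alpha-oxoketene, in which C3 carries the carbonyl oxygen O8 and is joined through C9 to the ketene carbon C6, which carries O5; and ethyne, whose two carbons are C10 and C1. The right-hand side holds one molecule, with a six-membered ring that contains one oxygen atom. Its ring atoms are, in sequence, O8, C3, C9, C6, C1 and C10, and O5 stands on C6 outside the ring. Two new bonds appear on the right-hand side: O8-C10 forms and C6-C1 forms. No bond between labelled atoms is gone as drawn. O8-C3 drops to a single bond, C9-C6 drops to a single bond, C3-C9 rises to a double bond, and the triple bond C10-C1 drops to a double bond. The one group changed is the group on C3. On both sides of each reaction it sits directly on that atom, whose bonds change: the 2-chlorophenyl member through a ring carbon, with the chlorine on the neighbouring ring carbon, and the acetoxymethyl member through a methylene carbon, which carries the acetoxy oxygen.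

The four reaction energies are electronic energies, computed at B3LYP-D3(BJ)/def2-SVP; reactants and products keep their gas-phase structures, and the solvent model is applied to these in a single-point calculation; for both members the reaction energy is taken between the separate, relaxed molecules of the two sides, right-hand side less left-hand side; reaction energies are ranked with their signs, the more negative being the lower, and not ranked at 1.0 kcal/mol or less apart.

In the gas phase the reaction energy of the 2-chlorophenyl member is -64.1 kcal/mol and that of the acetoxymethyl member -61.4 kcal/mol: the 2-chlorophenyl member is lower in reaction energy by 2.7 kcal/mol.

For the reaction energy in a conductor-like polarizable continuum model of toluene the calculation returns -63.8 kcal/mol for the 2-chlorophenyl member and -61.1 kcal/mol for the acetoxymethyl member: a difference of 2.7 kcal/mol, and the 2-chlorophenyl member lies lower.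

On paper, the acetoxymethyl member's reaction forwards and the 2-chlorophenyl member's backwards add up to an exchange, whose energy is the acetoxymethyl member's reaction energy less the 2-chlorophenyl member's.

The step from the gas phase to the conductor-like model of toluene changes the reaction energy of the 2-chlorophenyl member by +0.3 kcal/mol and that of the acetoxymethyl member by +0.3 kcal/mol: the difference stays at +2.7 kcal/mol, the same to the tenth.

Within the class (335 counted pairs from 231 reactions), a reaction energy shifts by 0.6 kcal/mol in the median, a difference by 0.2 kcal/mol (sizes only); eight in ten differences change by 0.5 kcal/mol at most; ranking is possible in the gas phase for 218 pairs: in the conductor-like model of toluene the ranking comes out the same in 208, opposite in none, too close to call in 10; this pair is one of the pairs counted for the class.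

If a pair is a new one of this class, carry the difference in the gas phase over unchanged; eight times out of ten the difference in the conductor-like model of toluene lies within 0.5 kcal/mol of that; in 208 of the 218 ranked pairs the lower member stays the same; one reaction energy alone shifts by 0.6 kcal/mol in the median, at least double the 0.2 kcal/mol of a difference; the 0.5 kcal/mol reflects how the differences scatter, not how accurate the continuum model is.

In this pair the difference is the same to the tenth at both settings, within the rule's 0.5 kcal/mol; the 2-chlorophenyl member stays the lower member, in the gas phase and in the conductor-like model of toluene.

How often such an estimate holds was counted on some computed cases of the class; for further cases it may hold less often.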